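Question: how high is the barrier, and what does the transition state look like, when `COC[C@@H](C)CO` splits into `[CH-]=[O+]C` and `CCCO`?

The forecaster could see the drawn structures, the list of bonds that change, and the level and medium for which an answer was wanted. It could see no number of the calculation. The labelled reaction is `C[O:5][CH2:7][C@@H:3](C)CO>>C[O+:5]=[CH-:7].C[CH2:3]CO`. Read off the drawing, H7 sits on C7 in the ether. C7 is bonded to O5 on one side and to C3 on the other. C3 carries a methyl group and a hydroxymethyl group. In the products C7 keeps only O5 and one hydrogen, while C3 holds the former H7. So C3-H7 forms, C7-H7 breaks and C7-C3 breaks, and the three reacting atoms make a ring of three.

The forecaster reasoned that this step is the reverse of a divalent carbon inserting into a carbon-hydrogen bond of an alkyl chain. It reasoned that the fragmentation should therefore cost a great deal of energy. In the forecaster's view the oxygen lone pair would soften that cost by donating into the empty orbital on C7. The forecaster argued that the barrier should lie above the reaction energy by the reverse barrier of the insertion. The forecaster expected a transition state that would look like the separated pair of fragments. It thought that the link between C7 and C3 would be largely gone by then. It expected H7 to stand closer to C3 than to C7, with the new bond to C3 still stretched. The forecaster concluded that the transition state should be late.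

Now the calculation, geometry before energy. The saddle point shows 1.40 Å for C3-H7 and 1.22 Å for C7-H7 and 2.33 Å for C7-C3 at the transition state. For reference, the ether starts with C7-C3 at 1.53 Å at the reactant end of the path and C7-H7 at 1.11 Å. On the position of H7 between its two carbons, C7-H7 at the transition state, 1.22 Å, is shorter than C3-H7, 1.40 Å. The guess that H7 would stand closer to C3 than to C7 does not hold. The vibration that carries the system over the top is a single imaginary frequency of 1124i cm-1, and C3-H7 makes up 80% of the stretching of the three forming and breaking bonds in the imaginary mode.

For the electronic side a convention is needed: the bond orders are of Wiberg's kind, in the IAO basis and the charges are IAO charges, at B3LYP-D3(BJ)/def2-SVP. The calculation gives C3-H7 with a bond order of 0.32 at the transition state, C7-H7 with a bond order of 0.62 and C7-C3 with a bond order of 0.52. As an average over these bonds, the three forming and breaking bonds have made 38% of their change in bond order on average. The calculation also finds that along the path the bonds change in one stage.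

The energies need their convention as well: the level is ωB97M-V/def2-TZVP//B3LYP-D3(BJ)/def2-SVP in the gas phase and the energies are given in electronic energy, unless something else is named; a barrier is counted from the minimum at the reactant end of the path. The calculation gives a barrier of 88.2 kcal/mol in electronic energy above the minimum at the reactant end of the path at ωB97M-V/def2-TZVP//B3LYP-D3(BJ)/def2-SVP in the gas phase. Across the whole step it gives a reaction energy of 66.7 kcal/mol in electronic energy between the minima at the two ends of the path at ωB97M-V/def2-TZVP//B3LYP-D3(BJ)/def2-SVP in the gas phase.

The verdicts come guess by guess. On the new bond to hydrogen, the blind forecast of 1.32 Å for C3-H7 at the transition state came out 0.08 Å too short, which counts as a hit. On the breaking carbon-carbon bond, the forecast of 2.25 Å for C7-C3 came out 0.08 Å too short, which counts as a hit. On the height of the climb, the blind forecast of 92.0 kcal/mol for the barrier in electronic energy above the minimum at the reactant end of the path at ωB97M-V/def2-TZVP//B3LYP-D3(BJ)/def2-SVP in the gas phase came out 3.8 kcal/mol too high. On the place of the saddle point along the path, the blind forecast that the transition state would be late does not hold: the transition state is early.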